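`Fc1cc(F)cc(CC[S@H+:3][SiH2-:4])c1>>Fc1cc(F)cc(CC[S:3][SiH3:4])c1`

`C1CCC(CC[S@@H+:3][SiH2-:4])C1>>C1CCC(CC[S:3][SiH3:4])C1`

As drawn, from left to right, either reaction is a shift of a hydrogen from sulfur to silicon in the Lewis adduct of a silylene with a single thiol molecule, the second half of the insertion into the S-H bond, computed in the gas phase.

Both members share the same reacting core: a sulfur, S3, joined to a silicon, Si4, with a hydrogen, the former H3, on the sulfur. In each starting molecule S3 has three bonds, to H3, to Si4 and to a two-carbon chain, and bears a formal positive charge. Si4 carries two hydrogens of its own and bears a formal negative charge. In the 3,5-difluorophenyl member and the cyclopentyl member alike, one bond forms and one breaks: Si4-H3 forms and S3-H3 breaks. S3 and Si4 are joined on both sides of the arrow.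

The one group that is changed sits at the far end of the chain. In the 3,5-difluorophenyl member it is a benzene ring with two fluorines, both meta to the chain. In the cyclopentyl member it is a saturated five-membered carbon ring. Two chain carbons lie between that group and S3. The group stands on no reacting atom and on no neighbour of one.

Each product is a neutral molecule with no formal charges. In it, S3 has two bonds, to the chain and to Si4, and Si4 carries three hydrogens, the former H3 among them.

Each structure is the one optimised at B3LYP-D3(BJ)/def2-SVP, whatever the level of its energy; a barrier means, for both members, the height above the reactant at its lowest located minimum; a gap is called only where it is larger than 1.0 kcal/mol; all barriers here are electronic energies in the gas phase.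

At M06-2X/def2-TZVP one finds a barrier of 19.9 kcal/mol for the 3,5-difluorophenyl member and of 18.1 kcal/mol for the cyclopentyl member; the gap is 1.8 kcal/mol, and the lower barrier is the cyclopentyl member's.

At ωB97M-V/def2-TZVP the calculation gives 21.1 kcal/mol for the 3,5-difluorophenyl member and 19.2 kcal/mol for the cyclopentyl member; between the two lies a gap of 1.9 kcal/mol, the cyclopentyl member being the lower.

Between M06-2X/def2-TZVP and ωB97M-V/def2-TZVP the two barriers move by +1.2 kcal/mol (the 3,5-difluorophenyl member) and +1.1 kcal/mol (the cyclopentyl member): the gap (the cyclopentyl member's barrier less the 3,5-difluorophenyl member's) goes from -1.8 kcal/mol to -1.9 kcal/mol and so moves by 0.1 kcal/mol.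

Taking the counted pairs of the class together, 123 pairs of 117 reactions, the same change of level moves a barrier by 1.1 kcal/mol in the median and a pair's gap by 0.1 kcal/mol, sizes without sign; eight of ten gaps move by 0.3 kcal/mol or less; taken over the 61 pairs whose gap is called at M06-2X/def2-TZVP: the same order at ωB97M-V/def2-TZVP in 57, the other order in none, too close to call in 4; this pair is one of those counted.

If a further pair of this class is in question, the gap at M06-2X/def2-TZVP stands for the gap at ωB97M-V/def2-TZVP, give or take 0.3 kcal/mol in eight cases of ten; a barrier by itself moves by 1.1 kcal/mol in the median, at least twice as far as a gap (0.1 kcal/mol); how true either level is lies outside these numbers.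

This pair's gap moves by 0.1 kcal/mol, within the allowance of 0.3 kcal/mol; the cyclopentyl member has the lower barrier at M06-2X/def2-TZVP and at ωB97M-V/def2-TZVP alike: the order holds.

How often such an estimate holds was counted on some computed cases of the class; for further cases it may hold less often.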